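What is the barrier of this step, and how far does its value depend on the way it is quoted?

The bonds that have to break stand in `C[Si](C)(C)[C:7]1=[C:5](C(F)(F)F)[CH2:8][C:1](=[O:2])[CH2:3]1>>C[Si](C)(C)[C:7]([C:5](C(F)(F)F)=[CH2:8])=[CH2:3].[C-:1]#[O+:2]`: C8-C1 and C3-C1, the two ring bonds of the carbonyl carbon C1, and no bond between atoms not already joined is drawn. The ring of the ketone has five atoms, C7, C5, C8, C1 and C3, with the trimethylsilyl group on C7 and the trifluoromethyl group on C5. C1 departs with O2 as carbon monoxide. C8-C5 and C7-C3 each rise to a double bond, C1-O2 rises to a triple bond, and C5-C7 drops to a single bond. The step drawn here, read from left to right, is a cheletropic loss of carbon monoxide from a cyclic ketone to a diene.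

How high does the saddle point stand above the ketone? What becomes of that figure when the kind of energy changes, when the level changes, and when a continuum medium enters? And where does the step end?

For the height, unless something else is named, an energy here is an electronic energy at ωB97M-V/def2-TZVP on geometries from B3LYP-D3(BJ)/def2-SVP in the gas phase, and a barrier is counted from the reactant at its lowest located minimum. The calculation gives a barrier of 56.6 kcal/mol in electronic energy above the reactant at its lowest located minimum at ωB97M-V/def2-TZVP//B3LYP-D3(BJ)/def2-SVP in the gas phase. The zero-point term brings a barrier of 54.5 kcal/mol in electronic energy with zero-point energy above the reactant at its lowest located minimum at ωB97M-V/def2-TZVP//B3LYP-D3(BJ)/def2-SVP in the gas phase. Enthalpy comes next, with a barrier of 54.7 kcal/mol in enthalpy above the reactant at its lowest located minimum at ωB97M-V/def2-TZVP//B3LYP-D3(BJ)/def2-SVP in the gas phase. Free energy follows, with a barrier of 55.0 kcal/mol in free energy (harmonic, 1 atm) above the reactant at its lowest located minimum at ωB97M-V/def2-TZVP//B3LYP-D3(BJ)/def2-SVP in the gas phase. Treating the low modes after Grimme yields a barrier of 54.7 kcal/mol in free energy (low modes after Grimme, 1 atm) above the reactant at its lowest located minimum at ωB97M-V/def2-TZVP//B3LYP-D3(BJ)/def2-SVP in the gas phase.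

The standard state of a free energy is the reference concentration or pressure at which every species is counted, for a dissolved species conventionally a fixed molarity. In the harmonic count, this choice gives a barrier of 55.0 kcal/mol in free energy (harmonic, 1 M) above the reactant at its lowest located minimum at ωB97M-V/def2-TZVP//B3LYP-D3(BJ)/def2-SVP in the gas phase. With the low modes after Grimme, the entry is a barrier of 54.7 kcal/mol in free energy (low modes after Grimme, 1 M) above the reactant at its lowest located minimum at ωB97M-V/def2-TZVP//B3LYP-D3(BJ)/def2-SVP in the gas phase.

The next question concerns other levels on unchanged geometries. On the geometries optimised at B3LYP-D3(BJ)/def2-SVP, the saddle point's and those of the minima on both sides, the barrier in electronic energy above the reactant at its lowest located minimum in the gas phase comes to 54.9 kcal/mol at B3LYP-D3(BJ)/def2-SVP, 53.0 kcal/mol at B3LYP-D3(BJ)/6-31G(d), 58.8 kcal/mol at PBE0-D3(BJ)/def2-TZVP, 60.0 kcal/mol at ωB97X-D/def2-TZVP and 56.6 kcal/mol at ωB97M-V/def2-TZVP. Level by level, set against B3LYP-D3(BJ)/def2-SVP, B3LYP-D3(BJ)/6-31G(d)//B3LYP-D3(BJ)/def2-SVP lowers the barrier, counted from the reactant at its lowest located minimum, by 1.9 kcal/mol, both in electronic energy in the gas phase; set against B3LYP-D3(BJ)/def2-SVP, PBE0-D3(BJ)/def2-TZVP//B3LYP-D3(BJ)/def2-SVP raises the barrier, counted from the reactant at its lowest located minimum, by 3.8 kcal/mol, both in electronic energy in the gas phase; set against B3LYP-D3(BJ)/def2-SVP, ωB97X-D/def2-TZVP//B3LYP-D3(BJ)/def2-SVP raises the barrier, counted from the reactant at its lowest located minimum, by 5.1 kcal/mol, both in electronic energy in the gas phase.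

Continuum media come last. Going from the gas phase to a conductor-like polarizable continuum model of toluene at B3LYP-D3(BJ)/def2-SVP, in electronic energy, raises the barrier, counted from the reactant at its lowest located minimum, by 1.4 kcal/mol, and going from the gas phase to the SMD (solvation model based on density) continuum model of toluene at B3LYP-D3(BJ)/def2-SVP, in electronic energy, raises the barrier, counted from the reactant at its lowest located minimum, by 3.2 kcal/mol. For the other medium, going from the gas phase to a conductor-like polarizable continuum model of acetonitrile at B3LYP-D3(BJ)/def2-SVP, in electronic energy, raises the barrier, counted from the reactant at its lowest located minimum, by 2.4 kcal/mol, and going from the gas phase to the SMD (solvation model based on density) continuum model of acetonitrile at B3LYP-D3(BJ)/def2-SVP, in electronic energy, raises the barrier, counted from the reactant at its lowest located minimum, by 4.1 kcal/mol.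

The step leads to the diene and carbon monoxide. The step carries a reaction energy in electronic energy between the minima at the two ends of the path at B3LYP-D3(BJ)/def2-SVP in the gas phase that comes to 29.2 kcal/mol. The path ends with a reaction energy in electronic energy between the minima at the two ends of the path at ωB97M-V/def2-TZVP//B3LYP-D3(BJ)/def2-SVP in the gas phase that comes to 25.2 kcal/mol.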